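The bonds at stake in `CC1([S@H+:2][Si-:5](C)C)CC1>>CC1([S:2][SiH:5](C)C)CC1` are Si5-H2, which forms, and S2-H2, which breaks. As drawn, from left to right, this step is a shift of a hydrogen from sulfur to silicon in the Lewis adduct of a silylene with a single thiol molecule, the second half of the insertion into the S-H bond, computed in the gas phase.

Start with the left side of the drawing. S2 carries H2, a formal plus charge and the bond to Si5, and it is attached to a ring carbon. That carbon belongs to a three-membered ring and also bears a methyl group. Si5 carries a formal minus charge and two methyl groups. On the right, both formal charges are gone: Si5 holds the former H2, and S2 has only the silicon and the ring carbon as neighbours. So one hydrogen crosses between two atoms that are already bonded to each other.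

That leaves some practical questions. How stretched are the two bonds to the hydrogen on the way over? Does one of them run on while the other waits? Where does the charge go? What does the crossing cost, and where does it end?

A note on terms comes in here: by bond order is meant the Wiberg bond order in the IAO basis, by charge the IAO charge, at B3LYP-D3(BJ)/def2-SVP.

The hydrogen begins with S2-H2 at 1.35 Å at the reactant end of the path, and the new bond finishes with Si5-H2 at 1.50 Å at the product end of the path. The optimised transition state has Si5-H2 at 1.69 Å and S2-H2 at 1.61 Å at the transition state. Its bonds to the hydrogen come out with a bond order of 0.50 for Si5-H2 and a bond order of 0.46 for S2-H2. The Si5-S2 bond is drawn single on both sides, and the same structure gives it a bond order of 0.66 for Si5-S2.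

Which of the two bonds to the hydrogen has come further? Si5-H2 has made 56% of its change in bond order, and S2-H2 has made 55% of its change in bond order. Si5-H2 and S2-H2 are about equally far along at the transition state. Where between reactant and product does this structure lie? The transition state is central, and the path runs in one stage.

Now the charge, given the formal plus on sulfur and formal minus on silicon in the drawing. The calculation places 0.28 e on Si5 at the reactant end of the path and 0.52 e on Si5 at the transition state. For sulfur, the pair is 0.17 e on S2 at the reactant end of the path and -0.08 e on S2 at the transition state.

Next comes the cost of the crossing. Energies need their ground rules: unless something else is named, barriers are counted from the minimum at the reactant end of the path and given in electronic energy, in the gas phase, at ωB97M-V/def2-TZVP//B3LYP-D3(BJ)/def2-SVP. The hydrogen shift has a 12.2 kcal/mol barrier at ωB97M-V/def2-TZVP//B3LYP-D3(BJ)/def2-SVP in the gas phase, in electronic energy, above the minimum at the reactant end of the path. The step ends with a reaction energy of -57.4 kcal/mol at ωB97M-V/def2-TZVP//B3LYP-D3(BJ)/def2-SVP in the gas phase, in electronic energy, between the minima at the two ends of the path.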